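`Clc1cccc([C:4]([CH:9]=[C:6]=[O:3])=[O:1])c1.FC(F)(F)[CH:10]=[O:8]`

C4 carries an aryl ring with a chlorine in the meta position, the ketone oxygen O1 and C9, a carbon that bears one hydrogen. On its other side C9 is joined to C6, a carbon of the ketene unit, and C6 holds the terminal oxygen O3. The second molecule is an aldehyde: its carbonyl carbon C10 bears one hydrogen and a trifluoromethyl group, and its carbonyl oxygen is O8. The reaction as drawn joins these two molecules: `Clc1cccc([C:4]([CH:9]=[C:6]=[O:3])=[O:1])c1.FC(F)(F)[CH:10]=[O:8]>>FC(F)(F)[C@H:10]1[O:1][C:4](c2cccc(Cl)c2)=[CH:9][C:6](=[O:3])[O:8]1`.

Reading the two sides against each other, O1 ends up bonded to C10 and O8 ends up bonded to C6. So O1-C10 and C6-O8 are the two new bonds, and no bond breaks as drawn. Every other change is one of bond order. The product `[O:3]=[C:6]1[CH:9]=[C:4](c2cccc(Cl)c2)[O:1][C@H:10](C(F)(F)F)[O:8]1` has a six-membered ring that runs through C10, O1, C4, C9, C6 and O8. The former carbonyl oxygens O1 and O8 stand in that ring on either side of C10, which keeps its hydrogen and its trifluoromethyl group and is drawn as a stereocentre. The ring has its carbon-carbon double bond between C4 and C9, with the aryl ring still on C4. C6 is now the carbonyl carbon of a ring ester: O3 stands on it as the carbonyl oxygen and O8 as the ring oxygen. The terminal oxygen O3 of the ketene unit is thus the one reacting oxygen left outside the ring.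

How high is the saddle point between these structures? Each number in a solvent rests on single points at the gas-phase geometries, in electronic energy at B3LYP-D3(BJ)/def2-SVP, and is set against the gas phase; the barrier is counted from the complex of the two partners; up to 0.5 kcal/mol counts as about the same. For this step the calculation gives a barrier of 4.0 kcal/mol in the gas phase. With the conductor-like model, acetonitrile raises the barrier by 1.2 kcal/mol; toluene raises it by 0.7 kcal/mol. With SMD, acetonitrile raises the barrier by 0.9 kcal/mol; toluene raises it by 0.3 kcal/mol: the second counts as about the same as in the gas phase. The conductor-like model and SMD lie within 0.5 kcal/mol of each other in the barrier, for each solvent. Charges are IAO charges. The labelled atoms are O1 and C4 of the ketone, C9, C6 and O3 of the ketene unit, and C10 and O8 of the aldehyde; at them O1-C10 and C6-O8 form, C4-C9 rises to a double bond, and O1-C4, C9-C6 and C10-O8 each drop to a single bond. Signs aside, the labelled atoms bear about as much charge at the transition state as at the reactant end of the path. Take 100 steps computed alike whose labelled atoms bear about as much charge, signs aside, at the transition state: acetonitrile in the conductor-like model lowers the barrier in 47 of them, leaves it about the same in 35 and raises it in 18; this step is among the 18 with the higher barrier; in SMD acetonitrile raises this step's barrier.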